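`[CH2:6]=[O+:8][O-:5].CC(=O)O[CH:3]=[C:7](C)C>>CC(=O)O[C@@H:3]1[CH2:6][O:8][O:5][C:7]1(C)C`

`[CH2:6]=[O+:8][O-:5].C[C:7](C)=[CH:3]C=O>>C[C:7]1(C)[O:5][O:8][CH2:6][C@@H:3]1C=O`

The two reactions shown share their class: either one, taken from left to right as drawn, is a 1,3-dipolar cycloaddition of a carbonyl oxide to an alkene.

The single change between the two reactions sits on C3: the acetoxy member has an acetoxy group there, attached through its ester oxygen, and the formyl member has a formyl group, attached through its carbon. On the left of each arrow stand two molecules. One is the carbonyl oxide, with C6 double-bonded to O8, a positive charge on O8 and a negative charge on O5. The other is the alkene, with a double bond C3-C7 and two methyl groups on C7. On the right of each arrow stands one molecule, a saturated five-membered ring with two neighbouring oxygens. Its ring atoms run C3, C6, O8, O5, C7 and back to C3. This product has two bonds that the left side lacks: C6-C3 and O5-C7 are new. C6-O8 drops to a single bond, C3-C7 drops to a single bond, and the formal charges on O8 and O5 are gone. In both members the changed group stands directly on an atom whose bonds change: on the left on C3, one end of the alkene double bond; on the right on C3, a ring carbon bonded to C6 and C7.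

What is compared throughout is the electronic reaction energy in the gas phase; lower means further towards the negative; at 1.0 kcal/mol or less apart, two reaction energies are too close to call; the structures of reactants and products were optimised once, at B3LYP-D3(BJ)/def2-SVP, and both levels use them; either member's reaction energy is a difference between the separate, relaxed molecules of the two sides: right-hand side less left-hand side.

For the reaction energy at B3LYP/def2-SVP the calculation returns -62.5 kcal/mol for the acetoxy member and -58.1 kcal/mol for the formyl member; the difference comes to 4.4 kcal/mol, and the lower value belongs to the acetoxy member.

At B3LYP-D3(BJ)/def2-SVP the acetoxy member shows a reaction energy of -69.1 kcal/mol, the formyl member one of -63.8 kcal/mol; the difference comes to 5.3 kcal/mol, and the lower value belongs to the acetoxy member.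

On paper, the formyl member's reaction forwards and the acetoxy member's backwards add up to an exchange, whose energy is the formyl member's reaction energy less the acetoxy member's.

The acetoxy member's reaction energy shifts by -6.6 kcal/mol between B3LYP/def2-SVP and B3LYP-D3(BJ)/def2-SVP; the formyl member's shifts by -5.7 kcal/mol; the difference between the two changes by 0.9 kcal/mol, from +4.4 kcal/mol to +5.3 kcal/mol.

For this class the count runs over 196 pairs, which draw on 175 reactions: 0.3 kcal/mol is the median size of a difference's change, 5.0 kcal/mol that of a reaction energy's shift; in eight pairs out of ten the change is 0.7 kcal/mol or less; 127 pairs can be ranked at B3LYP/def2-SVP, and at B3LYP-D3(BJ)/def2-SVP the ranking is unchanged in 123, reversed in none and lost, as too close, in 4; this pair is one of the pairs counted for the class.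

For one more pair from the class, the difference at B3LYP-D3(BJ)/def2-SVP can be put equal to the one at B3LYP/def2-SVP, a rule that is off by 0.7 kcal/mol or less eight times out of ten; the lower member stays the lower in 123 of 127 pairs that can be ranked; one reaction energy alone shifts by 5.0 kcal/mol in the median, at least double the 0.3 kcal/mol of a difference; whether either level is right in itself, these counts do not say.

In this pair the difference changes by 0.9 kcal/mol, outside the rule's 0.7 kcal/mol; at B3LYP/def2-SVP as at B3LYP-D3(BJ)/def2-SVP, the lower reaction energy belongs to the acetoxy member.

How often such an estimate holds was counted on some computed cases of the class; for further cases it may hold less often.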